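Question: what happens, bond by bond, when `Fc1ccccc1-c1cc[n:1]cc1` reacts with `[CH2:6]1[O:7][O:3]1`, and where on the path does the transition state lie?

Answer: the reacting atom of the pyridine is N1, the ring nitrogen. Its two neighbours in the ring are unsubstituted carbons, each bearing hydrogen, and the fluorophenyl group sits on the ring carbon opposite N1. That group carries its fluorine on the carbon next to the bond between the two rings. The dioxirane is a three-membered ring of one carbon and two oxygens. In that ring O7 is bonded to O3 and to C6, O3 is bonded to C6, and C6 carries two hydrogens. The step as drawn is `Fc1ccccc1-c1cc[n:1]cc1.[CH2:6]1[O:7][O:3]1>>Fc1ccccc1-c1cc[n+:1]([O-:7])cc1.[CH2:6]=[O:3]`. The step drawn here, read from left to right, is an oxidation of a pyridine at nitrogen to its N-oxide by a dioxirane.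

Comparing the two sides, one bond forms, N1-O7, and two break, O7-O3 and O7-C6. O7 leaves C6 and O3 and ends on N1 in `[O-:7][n+:1]1ccc(-c2ccccc2F)cc1`, where N1 carries a formal positive charge and O7 a formal negative one. O3 stays on C6, and O3-C6 rises to a double bond in `C=O`.

Two conventions apply from here on. The setting, unless another is named: electronic energy, B3LYP-D3(BJ)/def2-SVP, the gas phase, with a barrier measured from the complex of the two partners. The bond orders are of Wiberg's kind, in the IAO basis and the charges are IAO charges.

The path has a single stage. Where does the transition state lie along the stretch in which N1-O7 forms and O7-O3 and O7-C6 break? The transition state is reached at 45% of the stretch of the path in which the bonds change. At that place, N1-O7, O7-O3 and O7-C6 are the bonds to look at, and the point at 45% of the stretch of the path in which the bonds change has an electronic energy at B3LYP-D3(BJ)/def2-SVP in the gas phase of 16.3 kcal/mol above the complex of the two partners, with 1.77 Å for N1-O7 (bond order 0.51), 1.95 Å for O7-O3 (0.44), 1.45 Å for O7-C6 (0.83). The height of this saddle point is a barrier of 16.3 kcal/mol in electronic energy above the complex of the two partners at B3LYP-D3(BJ)/def2-SVP in the gas phase. Beside it stands a barrier of 25.0 kcal/mol in electronic energy above the complex of the two partners at ωB97M-V/def2-TZVP//B3LYP-D3(BJ)/def2-SVP in the gas phase.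

Is the transition state early or late? Early or late is judged here by the bond orders: on average the three forming and breaking bonds have come 37% of their way at the transition state (early under 40%, late over 60%), which makes it early; the place on the way, in per cent of the stretch, is a second measure. Which of the three bonds has come furthest at the transition state? At the transition state, N1-O7 is less advanced than O7-O3, and N1-O7 is further along than O7-C6 at the transition state. Do the two breaking bonds at O7 change together or one after the other? Along the path O7-C6 lags behind O7-O3. O7-O3 reaches half of its change at 41% of the stretch of the path in which the bonds change, and O7-C6 reaches half of its change at 69% of that stretch.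

Then O7-C6 is the bond to look at, beside N1-O7 and O7-O3: the point at 73% of the stretch of the path in which the bonds change has an electronic energy at B3LYP-D3(BJ)/def2-SVP in the gas phase of 2.3 kcal/mol below the complex of the two partners, with 1.45 Å for N1-O7 (bond order 1.02), 2.22 Å for O7-O3 (0.12), 1.68 Å for O7-C6 (0.46). The point at 73% of that stretch is not the path's end: its energy stands 35.1 kcal/mol above the minimum at the product end of the path. The path has a reaction energy that comes to -37.4 kcal/mol in electronic energy between the minima at the two ends of the path at B3LYP-D3(BJ)/def2-SVP in the gas phase. B3LYP-D3(BJ)/def2-SVP puts this step's reaction energy too low: on the same geometries ωB97M-V/def2-TZVP gives -30.2 kcal/mol.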